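Where between reactant and product does the transition state of the step `C[N+:5]([CH-:6][C:3](C1CCC1)=[CH2:7])=[CH2:1]>>C[N:5]1[CH:6]=[C:3](C2CCC2)[CH2:7][CH2:1]1` lie, and how high is the barrier?

The step drawn here, read from left to right, is a 1,5-electrocyclisation of a C-vinyl azomethine ylide.

Start with the drawn reactant. N5 carries a methyl group, a double bond to the methylene end C1 and a single bond to C6. N5 bears the formal positive charge and C6 the formal negative charge. C6 is joined to C3, and C3 carries the cyclobutyl group and a double bond to the second methylene end, C7. The atoms C1, N5, C6, C3 and C7 thus form an open chain whose two ends are both unsubstituted methylene carbons, so joining those ends closes a ring.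

One bond forms, C1-C7, and no bond breaks. Within the chain, N5-C1 drops to a single bond, C3-C7 drops to a single bond, and C6-C3 rises to a double bond. The product `C[N:5]1[CH:6]=[C:3](C2CCC2)[CH2:7][CH2:1]1` has a five-membered ring containing the nitrogen, with the methyl group on N5 and the cyclobutyl group on C3.

How long is the new bond at the saddle point? The optimised structure has a single imaginary frequency of 380i cm-1 and C1-C7 at 2.48 Å at the transition state. The ring then closes with C1-C7 at 1.54 Å at the product end of the path.

How far has each bond changed at that point? Charges are IAO charges and bond orders are Wiberg bond orders in the IAO basis, at B3LYP-D3(BJ)/def2-SVP. The new bond has a bond order of 0.43 for C1-C7 at the transition state, and C1-C7 stands at 32% of its change in bond order. Along the chain stand a bond order of 1.30 for N5-C1, a bond order of 1.43 for C3-C7 and a bond order of 1.46 for C6-C3.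

What happens to the charge on the two ends as they approach each other? The end bound to N5 goes from C1 with a charge of -0.34 e at the reactant end of the path to C1 with a charge of -0.27 e at the transition state. The end bound to C3 goes from C7 with a charge of -0.37 e at the reactant end of the path to C7 with a charge of -0.36 e at the transition state.

That leaves the position of the saddle point and the shape of the path. This is an early transition state. The path has a single stage.

Now the energies. Barriers are counted from the minimum at the reactant end of the path; unless something else is named they are given in electronic energy, in the gas phase, at ωB97M-V/def2-TZVP//B3LYP-D3(BJ)/def2-SVP. The calculation gives the step a barrier in electronic energy above the minimum at the reactant end of the path at ωB97M-V/def2-TZVP//B3LYP-D3(BJ)/def2-SVP in the gas phase that comes to 10.2 kcal/mol. At the end of the path stands a reaction energy in electronic energy between the minima at the two ends of the path at ωB97M-V/def2-TZVP//B3LYP-D3(BJ)/def2-SVP in the gas phase that comes to -45.1 kcal/mol.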